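Start with the drawing, class: `CS/[CH:2]=[CH:3]/[CH:8]=[CH2:4].c1coc([CH:6]=[O:9])n1>>CS[C@@H:2]1[CH:3]=[CH:8][CH2:4][C@H:6](c2ncco2)[O:9]1`. That is the methylthio member. In the fluoro member the diene is `[CH2:4]=[CH:8]/[CH:3]=[CH:2]/F`, and the aldehyde `[O:9]=[CH:6]c1ncco1` stays as it is. What sits where? The diene runs C2, C3, C8, C4. C4 is its methylene end, and the group we vary stands on C2 at the other end. C6 is the aldehyde carbon and carries the oxazole ring, and O9 is the aldehyde oxygen. Two bonds form, C4-C6 and C2-O9. You see, then, that the varied group stands on an atom that gains a bond.

What do you ask of this pair? How high is the barrier with each group? Does the change reach only the bond at its own carbon, or C4-C6 as well? And where does each reaction end?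

The setting, unless another is named: electronic energy, ωB97M-V/def2-TZVP//B3LYP-D3(BJ)/def2-SVP, the gas phase, with a barrier measured from the separated molecules. How high, then? In the calculation, from the methylthio member to the fluoro member the barrier in electronic energy above the separated molecules at ωB97M-V/def2-TZVP//B3LYP-D3(BJ)/def2-SVP in the gas phase goes up by 1.9 kcal/mol, from 17.5 kcal/mol to 19.4 kcal/mol.

Now open up each transition state. Bond orders are Wiberg bond orders in the IAO basis and charges are IAO charges, at B3LYP-D3(BJ)/def2-SVP. The group sits on C2. Start with C2-O9, the bond at that carbon, and take the charges on C4 and C6 with it. The two members are about the same in the share of its change in bond order that C2-O9 has made, the charge on C4 and the charge on C6, all at the transition state.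

And the other new bond? The share of its change in bond order that C4-C6 has made at the transition state of the methylthio member, 51%, is larger than that at the transition state of the fluoro member, 44%. How do the two new bonds stand to each other in the methylthio member? There, C4-C6 is further along than C2-O9 at the transition state of the methylthio member.

Now the atoms of the new carbon-oxygen bond. On the carbon that bears the group, the charge on C2 at the transition state of the fluoro member, 0.30 e, is more positive than that at the transition state of the methylthio member, -0.13 e. At its partner, the charge on O9 at the transition state of the methylthio member, -0.48 e, is more negative than that at the transition state of the fluoro member, -0.45 e.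

Where does each reaction end? The products are six-membered rings, `CS[C@@H:2]1[CH:3]=[CH:8][CH2:4][C@H:6](c2ncco2)[O:9]1` for the methylthio member and `F[C@H:2]1[CH:3]=[CH:8][CH2:4][C@@H:6](c2ncco2)[O:9]1` for the fluoro member. In the drawing, C8-C3 rises to a double bond, while C4-C8, C3-C2 and C6-O9 each drop to a single bond. What does the step give you in energy? The reaction energy in electronic energy between the separate, relaxed molecules of the two sides at ωB97M-V/def2-TZVP//B3LYP-D3(BJ)/def2-SVP in the gas phase for the methylthio member, -28.5 kcal/mol, is higher than that for the fluoro member, -36.2 kcal/mol.

To close, put the barriers from the start beside the pair from the geometry step, and judge for yourself how far the effect hangs on the method: the barrier in electronic energy above the separated molecules at B3LYP-D3(BJ)/def2-SVP in the gas phase for the fluoro member, 15.0 kcal/mol, is higher than that for the methylthio member, 12.8 kcal/mol.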